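Question: how high is the barrier for the reaction of `[H]/[N:1]=[CH:9]/[C:6](C)=[CH:4]/O` with `C[CH3:3]`, and what does each level of theory give for this one saddle point?

Answer: in `[H]/[N:1]=[CH:9]/[C:6](C)=[CH:4]/O`, N1 carries a hydrogen and is double-bonded to C9. C9 is bonded to C6, which carries a methyl group and is double-bonded to C4, and C4 carries the hydroxyl group. In `C[CH3:3]`, the reacting carbon C3 carries H3 and a methyl group. In the product `C[CH2:3][CH:4](O)/[C:6](C)=[CH:9]\[NH2:1]`, C4 bears the hydroxyl and ethyl groups, and N1 is part of an amino group. Two bonds form in this step, C4-C3 and N1-H3, and one breaks, C3-H3. N1-C9 drops to a single bond, C6-C9 rises to a double bond, and C4-C6 drops to a single bond. At the saddle point, the reacting atoms N1, C9, C6, C4, C3 and H3 form a ring of six atoms.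

The saddle point and the minima on both sides were optimised at B3LYP-D3(BJ)/def2-SVP in the gas phase, and the other levels are single points on those geometries. How high is the barrier at the geometry's own level? What do the single points give, and how far does each stand from that value?

Unless something else is named, an energy here is an electronic energy at B3LYP-D3(BJ)/def2-SVP in the gas phase, and a barrier is counted from the separated molecules. The optimised structures give a 41.4 kcal/mol barrier in electronic energy above the separated molecules at B3LYP-D3(BJ)/def2-SVP in the gas phase. The first single point yields a 48.8 kcal/mol barrier in electronic energy above the separated molecules at B3LYP/def2-SVP//B3LYP-D3(BJ)/def2-SVP in the gas phase. The second single point returns a 47.2 kcal/mol barrier in electronic energy above the separated molecules at M06-2X/def2-TZVP//B3LYP-D3(BJ)/def2-SVP in the gas phase.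

Now the shifts, in the same order of levels. In electronic energy in the gas phase, the change from B3LYP-D3(BJ)/def2-SVP to B3LYP/def2-SVP//B3LYP-D3(BJ)/def2-SVP raises the barrier, counted from the separated molecules, by 7.4 kcal/mol. For the second single point, in electronic energy in the gas phase, the change from B3LYP-D3(BJ)/def2-SVP to M06-2X/def2-TZVP//B3LYP-D3(BJ)/def2-SVP raises the barrier, counted from the separated molecules, by 5.9 kcal/mol.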